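How large is the gap between the two computed barriers of the step `[H]/N=[CH:8]/[NH2:5].[H]/N=[CH:1]/N>>[H]/N=[CH:8]/[C:1](N)=N\[H].[NH3:5]`, where does that gap stand in the step's class, and what is to be allowed for on a next step? Both reactants are the same molecule, `[H]/N=C/N`, so each reacting carbon starts with one hydrogen, an imine nitrogen carrying its own hydrogen, and an amino group. This step is classed by the bonds that change in it: a carbon-carbon bond forms, a hydrogen-nitrogen bond forms, a carbon-hydrogen bond breaks and a carbon-nitrogen bond breaks; the other members are steps that start from two molecules, taken from a public data set and computed anew, that share this pattern. The sorting looks at the changing bonds and at which of them share an atom, at nothing beyond in the molecules; the members hold up to 10 non-hydrogen atoms. In one molecule, `[H]/N=[CH:8]/[NH2:5]`, the reacting atoms are C8 and N5, the nitrogen of the amino group on C8. In the other molecule, `[H]/N=[CH:1]/N`, they are C1 and H1, the hydrogen on C1. The C1-H1 bond breaks, and H1 passes to N5, where the N5-H1 bond forms. The N5-C8 bond breaks, and N5 leaves C8 as ammonia, `[NH3:5]`. At the saddle point, C8, N5, H1 and C1 form a ring of four atoms. The other product, `[H]/N=[CH:8]/[C:1](N)=N\[H]`, has C8-C1 as its new bond: C8 now bears its hydrogen, its imine nitrogen and C1, and C1 bears its amino group, its imine nitrogen and C8.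

Barriers from the separated molecules, in electronic energy, in the gas phase, on geometries optimised at B3LYP-D3(BJ)/def2-SVP. From B3LYP/def2-SVP to B3LYP-D3(BJ)/def2-SVP this step's barrier goes from 75.8 kcal/mol to 70.8 kcal/mol: by -5.0 kcal/mol. Its class, 130 steps computed alike, has a median of -6.1 kcal/mol for that change, with eight of ten from -7.7 kcal/mol to -4.8 kcal/mol: this step lies inside that span. The barrier at B3LYP-D3(BJ)/def2-SVP of a next step computed alike is estimated by its barrier at B3LYP/def2-SVP with the class's median added, give or take 1.6 kcal/mol: it held in eight of ten or more of these steps. Taken as it is, this step's barrier at B3LYP/def2-SVP misses the one at B3LYP-D3(BJ)/def2-SVP by 5.0 kcal/mol; the sum with the median, 69.7 kcal/mol, is 1.1 kcal/mol off, within the allowance. This step is one of the 130 steps counted.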